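What did the forecaster have to go on? It had the drawn structures, the list of bonds that change, and the setting of the calculation. It had no energy, no length and no bond order.

What do the structures show? The reactants are `N[C:4](O)=[O:7]` and `C[CH2:2][C:3](C)(O)[OH:5]`, and the products are `C[CH2:2][C:4](N)(O)[OH:7]` and `C[C:3](O)=[O:5]`. In the reactant the methylene carbon C2 of the ethyl group is bonded to C3, which also bears a methyl group and two hydroxyl groups; one of these hydroxyl groups is O5 with H5. In the product C2 is bonded to C4, the carbon that bears the amino group. C2-C3 breaks and O5-H5 breaks. C4-C2 forms and O7-H5 forms. C3-O5 rises to a double bond, and C4-O7 drops to a single bond. The six atoms C2, C3, O5, H5, O7 and C4 make up the ring of the transition state.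

How high did the forecaster think the barrier would be? The forecaster reasoned that handing a saturated carbon from one carbon to another is costly. It reasoned that a methylene carbon lacks a low orbital with which to bridge two partners, so that C2 would sit between C3 and C4 with both of its partial bonds weak. The new carbonyl group at C3 was expected to help somewhat. The amino and hydroxyl groups on C4 should, in the forecaster's view, make that carbon a reluctant partner for an incoming carbon. A very costly climb was what it expected.

Where did it place the transition state? The forecaster argued that the good acid product and the lost conjugation at C4 would about cancel. It therefore expected a central saddle point. C2-C3 should then be strongly stretched, and the proton should stand about equally between the two oxygens.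

The energies are electronic energies at B3LYP-D3/TZVP in the gas phase, each side as the set optimised it, each molecule on its own: the energies and the saddle point come from the RGD1 data set, which assigned the saddle point to this reaction with a trained classifier and reports no path followed from it at a DFT level. Ours are the bond orders (Wiberg, IAO basis) and the IAO charges, at B3LYP-D3(BJ)/def2-SVP on the set's geometries.

How long are the changing bonds at the saddle point? The optimised structure has a C2-C3 distance of 2.43 Å at the transition state. On this carbon-carbon bond, the forecast of 2.15 Å for C2-C3 was 0.28 Å too short. The new bond to C4 appears as a C4-C2 distance of 2.46 Å.

Where does the proton stand? On the side of its old oxygen the geometry shows an O5-H5 distance of 1.62 Å. The forecast of 1.25 Å for O5-H5 was 0.37 Å too short. Toward the oxygen O7 there is an O7-H5 distance of 1.00 Å.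

What do the bond orders say of the same four bonds? For the two forming bonds, the bond order of O7-H5 at the transition state, 0.70, is larger than that of C4-C2, 0.27. For the two breaking bonds, the bond order of O5-H5 at the transition state, 0.15, is smaller than that of C2-C3, 0.31. The two carbon-oxygen bonds of the ring appear as C3-O5 with a bond order of 1.41 at the transition state and C4-O7 with a bond order of 1.17.

How far has each bond come? Of the proton's two bonds, O5-H5 has made 82% of its change in bond order, and O7-H5 has made 81% of its change in bond order. Of the two bonds at C2, C2-C3 has made 68% of its change in bond order, and C4-C2 has made 28% of its change in bond order. On average the four forming and breaking bonds stand at 65% of their change in bond order. As to the place of the saddle point between the two sides, the blind forecast that the transition state would be central does not hold: the saddle point is late.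

What are the energies? The two sides differ by a 4.1 kcal/mol reaction energy. At this level, for the separate molecules, the reaction is more uphill than the near cancellation that the forecaster expected. For the back reaction the calculation finds a reverse barrier of 52.3 kcal/mol above the separate products. In the forward direction there is a barrier above the separate reactants that comes to 56.4 kcal/mol. Here the blind forecast of 58.0 kcal/mol for the barrier was 1.6 kcal/mol too high, which counts as a hit. A second calculation, at the more reliable ωB97M-V/def2-TZVP//B3LYP-D3(BJ)/def2-SVP and with each molecule at its lowest located minimum, gives this step a forward barrier of 73.3 kcal/mol and a reaction energy of +8.1 kcal/mol.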